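On seeing `[H]/[N:1]=[CH:3]\[C:4](=O)[C:6](C)(C)[CH3:2]`, the forecaster thought of a ring of six atoms. The chain runs from H2 through C2, C6, C4 and C3 to N1, and a methyl hydrogen lies within reach of the imine nitrogen. The forecaster pictured the hydrogen passing to nitrogen while the link between the quaternary carbon and the carbonyl carbon gives way.

What must change can be read from the drawn structures. N1-H2 forms, C2-H2 breaks and C6-C4 breaks. C6-C2 rises to a double bond, C4-C3 rises to a double bond, and C3-N1 drops to a single bond. The fragments that leave are `C=C(C)C` and `NC=C=O`.

Where on the way would the saddle point lie? The forecaster reasoned that two sigma bonds are traded for one bond to nitrogen and for pi bonds. It reasoned that such a trade should cost energy, so the transition state was expected to be late. The forecaster pictured the carbon-carbon link as stretched beyond an ordinary single bond. The hydrogen was expected to stand close to nitrogen already.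

How high would the climb be? The forecaster argued that thermal fragmentations through a ring of this sort should ask for strong heating. The forecaster inferred its figure for the barrier from that thought.

Now the geometry. The calculation starts with C6-C4 at 1.54 Å at the reactant end of the path and C2-H2 at 1.10 Å. At the saddle point it gives 1.30 Å for N1-H2 and 1.36 Å for C2-H2 and 2.28 Å for C6-C4 at the transition state. The hydrogen ends with N1-H2 at 1.02 Å at the product end of the path. The stationary point has a single imaginary frequency of 1360i cm-1.

How is that motion shared among the three bonds? In the calculation, C2-H2 makes up 52% of the stretching of the three forming and breaking bonds in the imaginary mode, and N1-H2 makes up 47% of the stretching of the three forming and breaking bonds in the imaginary mode. For the carbon-carbon link, C6-C4 makes up 1% of the stretching of the three forming and breaking bonds in the imaginary mode.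

How far have the bonds changed? A word on the measure comes in here: the charges are IAO charges and the bond orders are of Wiberg's kind, in the IAO basis, at B3LYP-D3(BJ)/def2-SVP. By the calculation, N1-H2 stands at 50% of its change in bond order at the transition state, and C2-H2 stands at 53% of its change in bond order. For the third bond, C6-C4 stands at 68% of its change in bond order. Over the set, on average the three forming and breaking bonds stand at 57% of their change in bond order. The calculation also gives a synchronicity of 0.91 at the transition state, and along the path the bonds change in one stage.

What of the bonds that only change their order? The calculation gives a bond order of 1.37 for C6-C2 at the transition state, a bond order of 1.34 for C4-C3 and a bond order of 1.38 for C3-N1.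

Does the migrating hydrogen carry charge? The calculation puts 0.13 e on H2 at the reactant end of the path and 0.19 e on H2 at the transition state. For the nitrogen it gives -0.38 e on N1 at the reactant end of the path and -0.44 e on N1 at the transition state.

The energies need their convention: the level is ωB97M-V/def2-TZVP//B3LYP-D3(BJ)/def2-SVP in the gas phase and the energies are given in electronic energy, unless something else is named; a barrier is counted from the minimum at the reactant end of the path. The calculation gives a 65.2 kcal/mol barrier in electronic energy above the minimum at the reactant end of the path at ωB97M-V/def2-TZVP//B3LYP-D3(BJ)/def2-SVP in the gas phase. For the whole step it gives a reaction energy of 27.1 kcal/mol in electronic energy between the minima at the two ends of the path at ωB97M-V/def2-TZVP//B3LYP-D3(BJ)/def2-SVP in the gas phase.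

The verdicts can now be taken one at a time. On the bond to nitrogen: the blind forecast of 1.30 Å for N1-H2 at the transition state came out exactly right, which counts as a hit. On the carbon-carbon distance: the forecast of 2.20 Å for C6-C4 came out 0.08 Å too short, which counts as a hit. On the place of the saddle point: the blind forecast that the transition state would be late does not hold: this is a central transition state. On the height of the climb: the blind forecast of 50.0 kcal/mol for the barrier in electronic energy above the minimum at the reactant end of the path at ωB97M-V/def2-TZVP//B3LYP-D3(BJ)/def2-SVP in the gas phase came out 15.2 kcal/mol too low.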